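In `C[O:2][C:7][CH2:9]c1ccncc1>>C[O:2]/[CH:7]=[CH:9]/c1ccncc1` you have one bond to make, H9-C7, and one to break, H9-C9. The step drawn here, read from left to right, is a 1,2-shift of hydrogen in a singlet carbene. What is the molecule on the left? Look at C7, the atom in the middle of the chain. It is drawn with two bonds and no hydrogen: one bond goes to O2 and one goes to C9. That two-bonded carbon is the carbene centre. O2 carries a methyl group, and with it C7 bears a methoxy group. And the neighbour? C9 is a methylene carbon: it bears H9, one further hydrogen, C7 and a carbon of a six-membered ring. Count round that ring and you find five carbons and one nitrogen, with the nitrogen opposite the carbon that holds C9. No atom of the ring carries a label, and no ring bond stands among the bonds that change. Where does H9 go? It starts on C9 and ends on C7, and these two atoms are bonded directly to each other. The hydrogen therefore passes between two neighbouring carbons, and the other hydrogen on C9 stays where it is. Now the molecule on the right. What is new in it is a carbon-carbon double bond: C9-C7 rises to a double bond. C7 now bears the former H9 and O2, and C9 bears its one hydrogen and the ring. The structure is drawn with O2 and the ring on opposite sides of that double bond. Geometries from B3LYP-D3(BJ)/def2-SVP; on them electronic energies in the gas phase, barriers from the reactant at its lowest located minimum. This step's barrier is 19.1 kcal/mol at B3LYP-D3(BJ)/def2-SVP and 21.0 kcal/mol at ωB97M-V/def2-TZVP: it moves by +1.9 kcal/mol. Eight of ten of the 117 steps of its class computed alike show a move between -0.7 kcal/mol and +2.2 kcal/mol, with a median of +0.8 kcal/mol: this step lies inside that span. In eight of ten or more of these steps the class's median, added to the barrier at B3LYP-D3(BJ)/def2-SVP, gave the barrier at ωB97M-V/def2-TZVP to within 1.5 kcal/mol: on a next step of the class computed alike allow for that much. On this step itself 19.1 kcal/mol with the median added gives 19.9 kcal/mol, 1.1 kcal/mol from the 21.0 kcal/mol at ωB97M-V/def2-TZVP: within that allowance; with nothing added the two barriers lie 1.9 kcal/mol apart; this step is one of the 117 steps counted.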